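The question: how high is the barrier of the step `[H]/N=[C:2]1/NC(C)(N)[C:6](O)([CH3:9])[O:7]1>>[H]/N=[C:2](/NC(C)(N)[C:6](O)=[O:7])[CH3:9]`, and what does its transition state look like?

The forecaster thought this step a carbon-to-carbon migration of a methyl group coupled to ring opening. The drawn structures give the details. The reactant holds a five-membered ring made of C2, O7, C6, a quaternary carbon and a ring nitrogen. C2 also carries an exocyclic imine nitrogen, and C6 carries a hydroxyl group and the methyl carbon C9. The quaternary carbon bears a methyl group and an amino group of its own, and it stays out of the change. In the product the ring is open: C9 stands on C2, and O7 is the carbonyl oxygen of a carboxylic acid on C6. So C9-C2 forms, C9-C6 breaks, C2-O7 breaks, and C6-O7 rises to a double bond. C2 and C6 are not bonded to each other; they are linked through O7 on one side and through the ring nitrogen and the quaternary carbon on the other.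

The forecaster reasoned that the methyl group had to travel between these two unbonded atoms. It judged a methyl group a poor migrating group. The forecaster argued that the methyl carbon had no lone pair or pi system to support a bridged arrangement, so it expected that carbon to be held between the two centres as a partially bonded, electron-poor species. The forecaster reasoned that the new carbonyl at C6 would supply a driving force, but it expected the migration itself to carry the cost of the step. At the saddle point the methyl group should sit roughly midway between C6 and C2, with partial bonds to both. The forecaster reasoned that the carbon-oxygen bond at C2 would break as the methyl group left C6. It expected a roughly symmetric structure, with C9-C6 slightly longer than C9-C2. The forecaster concluded that the transition state would be central.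

Now the calculation. It locates a saddle point with a single imaginary frequency of 620i cm-1, and the path runs in one stage. At this saddle point the reacting atoms form a ring of four atoms: C9, C2, O7 and C6.

Take the bond that has to form. The path ends with C9-C2 at 1.52 Å at the product end of the path, and the saddle point has C9-C2 at 2.33 Å at the transition state. The forecast of 2.05 Å for C9-C2 was 0.28 Å too short.

Next comes the bond that the methyl group gives up. The path starts with C9-C6 at 1.52 Å at the reactant end of the path, and the saddle point has C9-C6 at 1.96 Å at the transition state. The forecast of 2.15 Å for C9-C6 was 0.19 Å too long. C9-C2 at the transition state, 2.33 Å, is longer than C9-C6, 1.96 Å.

The ring-opening bond remains, with C2-O7 at 1.37 Å at the reactant end of the path and then C2-O7 at 2.46 Å at the transition state.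

How far has each bond come at the saddle point? Charges are IAO charges and bond orders are Wiberg bond orders in the IAO basis, at B3LYP-D3(BJ)/def2-SVP. The optimised structure shows C9-C2 with a bond order of 0.22 at the transition state, C9-C6 with a bond order of 0.53 and C2-O7 with a bond order of 0.10. Beside them stands the future carbonyl, C6-O7 with a bond order of 1.45. Measured as progress, C9-C2 has covered 21% of the way to its product bond order, C9-C6 has covered 47% of the way to its product bond order and C2-O7 has covered 90% of the way to its product bond order. The guess that C2-O7 would break as the methyl group left C6 misses on timing: C2-O7 runs ahead of C9-C6. On average the three forming and breaking bonds stand at 53% of their change in bond order. The blind forecast that the transition state would be central holds: the saddle point is central.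

Within that structure, along the path C2-O7 changes before C9-C2, and along the path C9-C6 lags behind C2-O7. The motion across the saddle point has its own distribution: C9-C6 makes up 67% of the stretching of the three forming and breaking bonds in the imaginary mode, C9-C2 makes up 31% of the stretching of the three forming and breaking bonds in the imaginary mode, and C2-O7 makes up 1% of the stretching of the three forming and breaking bonds in the imaginary mode. The oxygen that parts from C2 carries a charge of -0.39 e on O7 at the reactant end of the path and then a charge of -0.60 e on O7 at the transition state.

The energies remain. For these, energies are given in electronic energy at ωB97M-V/def2-TZVP//B3LYP-D3(BJ)/def2-SVP in the gas phase, unless something else is named, and a barrier is counted from the minimum at the reactant end of the path. The two ends of the path are linked by a 2.2 kcal/mol reaction energy in electronic energy between the minima at the two ends of the path at ωB97M-V/def2-TZVP//B3LYP-D3(BJ)/def2-SVP in the gas phase. The climb itself is the answer to the opening question: keeping the structures of the saddle point and of the minima on both sides as B3LYP-D3(BJ)/def2-SVP gave them, the barrier in electronic energy above the minimum at the reactant end of the path in the gas phase is 88.3 kcal/mol at B3LYP-D3(BJ)/def2-SVP, 93.6 kcal/mol at M06-2X/def2-TZVP and 92.9 kcal/mol at ωB97M-V/def2-TZVP. The blind forecast of 68.0 kcal/mol for the barrier in electronic energy above the minimum at the reactant end of the path at ωB97M-V/def2-TZVP//B3LYP-D3(BJ)/def2-SVP in the gas phase was 24.9 kcal/mol too low.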